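`CC(=O)OC[C@:6]1(C(F)(F)F)[CH2:1][C:4](=O)[O:3]1>>CC(=O)OC[C:6](C(F)(F)F)=[O:3].O=[C:4]=[CH2:1]`

`N#Cc1cccc([C@:6]2(C(F)(F)F)[CH2:1][C:4](=O)[O:3]2)c1>>N#Cc1cccc([C:6](C(F)(F)F)=[O:3])c1.O=[C:4]=[CH2:1]`

The two reactions shown share their class: either one, taken from left to right as drawn, is a [2+2] cycloreversion of a beta-lactone to a ketene and a carbonyl compound.

One group is swapped between these two structures: the acetoxymethyl member has an acetoxymethyl group on C6 where the 3-cyanophenyl member has a 3-cyanophenyl group. On the left of each arrow stands one molecule, a beta-lactone built on a four-membered ring. Its ring atoms are C1, a methylene carbon; C4, the lactone carbonyl carbon; O3, the ring oxygen; and C6, the carbon that bears the swapped group. On the right of each arrow stand two molecules: ketene, common to both members, and a trifluoromethyl ketone that carries the swapped group. In both reactions C1-C6 breaks and O3-C4 breaks, and the ring is gone. C6-O3 rises to a double bond, the carbonyl of the ketone. C1-C4 rises to a double bond, the carbon-carbon double bond of ketene. The swapped group stands directly on C6, an atom whose bonds change, on both sides of the arrow: on a ring carbon at the left and on the ketone carbonyl carbon at the right. In the acetoxymethyl member a methylene carbon is bonded to C6, and the ester group is attached to that methylene carbon through its oxygen. In the 3-cyanophenyl member a benzene ring carbon is bonded to C6, and the cyano group stands at the meta position of that ring.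

Which member has the lower, that is the more negative, reaction energy is said only for differences above 1.0 kcal/mol; right-hand side less left-hand side, taken between the separate, relaxed molecules of the two sides: that is either member's reaction energy; structures are not part of the comparison: reactants and products are those of B3LYP-D3(BJ)/def2-SVP, and so are the harmonic frequencies; the reaction energies compared come from the single level B3LYP-D3(BJ)/def2-SVP, for the gas phase; free energy is meant at 298.15 K, with each molecule as an ideal gas at 1 atm; where one molecule becomes two, vibration is traded for the free motion of a further molecule, and the entropy so gained puts the reaction energy in free energy below the electronic one.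

For the reaction energy in electronic energy the calculation returns 36.4 kcal/mol for the acetoxymethyl member and 31.5 kcal/mol for the 3-cyanophenyl member: the 3-cyanophenyl member is lower in reaction energy by 4.9 kcal/mol.

In free energy, 18.5 kcal/mol is computed as the reaction energy of the acetoxymethyl member, 14.4 kcal/mol as that of the 3-cyanophenyl member, so that the 3-cyanophenyl member lies 4.1 kcal/mol lower.

On paper, the 3-cyanophenyl member's reaction forwards and the acetoxymethyl member's backwards add up to an exchange, whose energy is the 3-cyanophenyl member's reaction energy less the acetoxymethyl member's.

On going from electronic energy to free energy the reaction energy of the acetoxymethyl member shifts by -17.9 kcal/mol, the one of the 3-cyanophenyl member by -17.1 kcal/mol; with its sign, the difference is -4.9 kcal/mol before and -4.1 kcal/mol after the change, 0.8 kcal/mol apart.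

Within the class (170 counted pairs from 138 reactions), the median shift of a reaction energy is 17.6 kcal/mol in size, the median change of a difference 0.6 kcal/mol; eight in ten differences change by 1.1 kcal/mol or less; for the 136 pairs that can be ranked in electronic energy, the ranking in free energy is the same in 124, reversed in none and too close to call in 12; the pairs counted for the class include this pair.

Given a further pair from this class, take the difference as it stands in electronic energy and use that value in free energy: eight pairs out of ten stay within 1.1 kcal/mol; the ranking is kept in 124 of 136 ranked pairs; a difference changes by 0.6 kcal/mol in the median, a reaction energy on its own shifts by 17.6 kcal/mol: at least twice as much; what is measured is the change of the kind of energy, not the error of the harmonic treatment.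

In this pair the difference changes by 0.8 kcal/mol, within the rule's 1.1 kcal/mol; in electronic energy as in free energy, the lower reaction energy belongs to the 3-cyanophenyl member.

How often such an estimate holds was counted on some computed cases of the class; for further cases it may hold less often.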